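I start with the drawn reactant, `C[c:7]1[c:8](O)[c:4](O)[nH][cH:3]1`. It is a five-membered ring with one nitrogen that carries a hydrogen. C7 bears a methyl group. C8 bears a hydroxyl group. C4 bears a second hydroxyl group and sits next to the nitrogen. C3 bears only a hydrogen and sits on the other side of the nitrogen.

Now the product, `C[C:7]1=[C:8](O)[C:4]2(O)N[CH:3]12`. C4 and C3 are both neighbours of the nitrogen, and now they are joined to each other. The bond C4-C3 forms. That closes a three-membered ring of C4, C3 and nitrogen. The same bond closes a four-membered ring of C4, C8, C7 and C3. The two small rings share the new bond. In the drawing one double bond is left, between C7 and C8. The methyl group and both hydroxyl groups stay where they were.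

I commit to that: one new bond across the ring, nothing breaks.

The question I turn to is the energy. How high is the barrier for this ring closure? How does the answer differ from level to level? I fix my convention: the level is B3LYP-D3(BJ)/def2-SVP in the gas phase and the energies are given in electronic energy, unless something else is named; a barrier is counted from the minimum at the reactant end of the path.

I take the geometry's own level as the starting point. For the climb the calculation finds a 93.4 kcal/mol barrier in electronic energy above the minimum at the reactant end of the path at B3LYP-D3(BJ)/def2-SVP in the gas phase. The bicyclic product end gives a 70.8 kcal/mol reaction energy in electronic energy between the minima at the two ends of the path at B3LYP-D3(BJ)/def2-SVP in the gas phase.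

Next I leave out the dispersion term and keep the rest. The single points yield a 93.1 kcal/mol barrier in electronic energy above the minimum at the reactant end of the path at B3LYP/def2-SVP//B3LYP-D3(BJ)/def2-SVP in the gas phase. The two ends of the path then show a 69.9 kcal/mol reaction energy in electronic energy between the minima at the two ends of the path at B3LYP/def2-SVP//B3LYP-D3(BJ)/def2-SVP in the gas phase. On the term itself: at B3LYP-D3(BJ)/def2-SVP, in electronic energy, the D3(BJ) dispersion term moves the barrier, counted from the minimum at the reactant end of the path, by 0.3 kcal/mol, which counts as about the same.

Now the third level in the set. Here I get a 90.9 kcal/mol barrier in electronic energy above the minimum at the reactant end of the path at ωB97M-V/def2-TZVP//B3LYP-D3(BJ)/def2-SVP in the gas phase. For the product end I note a 64.6 kcal/mol reaction energy in electronic energy between the minima at the two ends of the path at ωB97M-V/def2-TZVP//B3LYP-D3(BJ)/def2-SVP in the gas phase. As for the shift, going from B3LYP-D3(BJ)/def2-SVP to ωB97M-V/def2-TZVP//B3LYP-D3(BJ)/def2-SVP, in electronic energy in the gas phase, lowers the barrier, counted from the minimum at the reactant end of the path, by 2.5 kcal/mol.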